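At the saddle point of this step, how long are the one bond that forms and the one bond that breaks, and how high is the barrier to reach that geometry?

The step as drawn is `C(/[CH:5]=[C:8](/[O:6][CH2:7][CH:3]=[CH2:4])c1ccccc1)[C@H](O)C(c1ccc(cc1)O)=O>>[CH2:4]([C@@H:5]([C:8](=[O:6])c1ccccc1)C[C@H](O)C(c1ccc(O)cc1)=O)[CH:3]=[CH2:7]`. The step is a Claisen rearrangement of an allyl enol ether.

Reading the labels, O6 in the reactant links C8 to C7, and C7 carries C3, which is double-bonded to the terminal C4. C8 bears the phenyl group and O6, and it is double-bonded to C5. C5 carries one hydrogen and a methylene group, and that methylene group joins it to the hydroxyl-bearing stereocentre, which in turn carries a ketone on a hydroxyphenyl ring. The phenyl group therefore sits directly on C8, and the methylene group directly on C5.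

Setting the two drawings side by side, C4-C5 forms and C7-O6 breaks. The drawings show other changes as well: C8-C5 becomes single, O6-C8 becomes a double bond, C3-C7 turns into a double bond, and C4-C3 becomes a single bond. In the product, C8 is a ketone carbon and C5 is a new stereocentre.

The drawings alone leave the central questions open. How long are C4-C5 and C7-O6 in the transition state? What bond orders do they and their neighbours have there?

The optimised saddle point has C4-C5 measuring 2.18 Å and C7-O6 at 1.88 Å in the transition structure. Two reference lengths belong beside these: C7-O6 at 1.42 Å at the path's reactant end, and C4-C5 at 1.53 Å at the path's end.

Throughout, the Wiberg bond orders stem from GFN2-xTB. The two bonds in question carry a bond order of 0.36 for C4-C5 in the transition structure and a bond order of 0.47 for C7-O6. Around C8, the same geometry has a bond order of 1.40 for C8-C5 beside a bond order of 1.35 for O6-C8. Around C3, the calculation yields a bond order of 1.37 for C3-C7 beside a bond order of 1.53 for C4-C3. These values describe one geometry only.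

That leaves the energy of the step. For the energies, gas-phase electronic energy is meant, measured from the minimum at the start of the path, save where noted. OrbMol v2 (a neural network potential) gave both geometries and energies.

The climb to this saddle point comes out as a barrier of 32.2 kcal/mol. For the step as a whole, the calculation returns a reaction energy of -18.3 kcal/mol, from start to end of the path. The path was followed from a single starting conformer. The potential approximates ωB97M-V/def2-TZVPD. The energy of the saddle point was lowered by three tenths of a kcal/mol, to agree with DFT on similar steps.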